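Which bonds have to be made and which broken between the labelled atoms of `CC[N+:6](=[CH2:5])[O-:2].FC(F)[C:3](C1CC1)=[O:7]>>CC[N:6]1[CH2:5][O:7][C@:3](C(F)F)(C2CC2)[O:2]1`? Two bonds form: C5-O7 and O2-C3. C5-N6 drops to a single bond, and O7-C3 drops to a single bond. Nothing drawn on the left is severed: each pair of atoms bonded there is still bonded on the right. The bond between N6 and O2 is drawn single on both sides.

As drawn, from left to right, this step is a 1,3-dipolar cycloaddition of a nitrone to a carbonyl group.

What does the nitrone bring to the reacting atoms? In `[CH2:5]=[N+:6]([O-:2])CC` the three atoms in play are C5, N6 and O2, in a chain. C5 is a methylene end, with two hydrogens and no other substituent. N6 stands in the middle, carries the ethyl group and bears a formal positive charge. O2 is bonded to N6 alone and bears a formal negative charge.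

What does the carbonyl partner bring? The molecule `[O:7]=[C:3](C(F)F)C1CC1` is a ketone, and its carbonyl group is made up of C3 and O7. O7 has no other neighbour. C3 carries two groups: a difluoromethyl group, whose carbon holds two fluorines and one hydrogen, and a cyclopropyl group, attached through one carbon of its three-membered ring.

Which atom finds which partner? Each new bond joins a carbon to an oxygen, and the pairing crosses the two molecules: the methylene end C5 goes to the carbonyl oxygen O7, and the nitrone oxygen O2 goes to the carbonyl carbon C3.

What comes out? The product `CC[N:6]1[CH2:5][O:7][C@:3](C(F)F)(C2CC2)[O:2]1` is neutral, with no formal charges left. Its new ring has five members, running N6, C5, O7, C3, O2 and back to N6, so it holds one nitrogen, two oxygens and two carbons. The ethyl group stays on N6, and C5 is now a methylene link between N6 and O7. C3 holds O2, O7, the difluoromethyl group and the cyclopropyl group, and it is drawn with a defined configuration.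

What shape does the path pass through? At the saddle point the reacting atoms form a ring of five atoms, and the arrangement is exo.

Energies are electronic, at B3LYP-D3(BJ)/def2-SVP in the gas phase, counted from the complex of the two partners; how far a bond has come means the share made of its change in Wiberg bond order between the path's two ends. The step has a barrier of 13.6 kcal/mol and a reaction energy of -6.6 kcal/mol. At the saddle point C5-O7 measures 1.97 Å (bond order 0.37) and O2-C3 measures 1.80 Å (bond order 0.52). The 31 steps of its class, computed alike, have a median of 47% for how far the two forming bonds have come at the saddle point, and eight of ten lie between 44% and 49%; here it is 47% on the mean: this step lies inside that span. Up to a reaction energy of -6.6 kcal/mol, their median, these steps make up the more downhill half, with saddle points at a median of 46%; the other half at 47%: within a point of each other: in this class the two halves do not part; this step is of the more downhill half. The 159 classes computed alike, cut in three by their median reaction energies: in the most downhill third (-108.0 kcal/mol to -34.6 kcal/mol) the classes' saddle points lie at a median of 26%, in the middle third at 39%, in the third at the uphill end (-9.5 kcal/mol to +38.3 kcal/mol) at 51%; this step's class, at -6.6 kcal/mol, is of the last third; for related steps textbooks know this direction, the more downhill the earlier the saddle point, as the Hammond postulate. Within 3 points of the median of this step's class: there lie eight of ten or more of its steps, and so much a next step of the class has to allow for.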